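Notes on a cyclic sulfone, for later. The reactant is `O=[S:9]1(=O)[CH2:6][CH:2]=[CH:5][C@H:8]1c1ccccc1Cl`. S9 carries two oxygens, which makes it a sulfonyl sulfur, and it is joined to two carbons, C6 and C8. The ring has five atoms, in the order S9, C6, C2, C5, C8, and closes back on S9. C6 is a methylene carbon with nothing on it but two hydrogens. C8 is the substituted end: it bears one hydrogen and an aryl ring with a chlorine ortho to the point of attachment, and it is drawn as a stereocentre. C2 and C5 are alkene carbons, each with one hydrogen, joined by the only double bond of the five-membered ring. The sulfonyl group is flanked by two allylic carbons, one plain and one benzylic.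

Written out with labels, the reaction is `O=[S:9]1(=O)[CH2:6][CH:2]=[CH:5][C@H:8]1c1ccccc1Cl>>O=[S:9]=O.Clc1ccccc1/[CH:8]=[CH:5]\[CH:2]=[CH2:6]`. Two products come out: sulfur dioxide, `O=[S:9]=O`, and the diene `[CH2:6]=[CH:2]/[CH:5]=[CH:8]\c1ccccc1Cl`. Now the bookkeeping. S9 leaves the carbon frame, so C6-S9 and C8-S9 break. Nothing forms between atoms that were unbonded in the reactant: the chain C6, C2, C5, C8 stays connected in that order, and only the bond orders along it change. C6-C2 rises to a double bond and C5-C8 rises to a double bond, while C2-C5 drops to a single bond. The one double bond in the middle of the chain gives way to two at its ends. In the diene C6 is a terminal methylene carbon, and C8 is an alkene carbon bearing the aryl ring and one hydrogen. The diene is drawn cis about C5-C8: the aryl ring on C8 and the vinyl group on C5 stand on the same side of that double bond. S9 keeps both its oxygens. The aryl ring and its chlorine carry through unchanged, and every species is neutral as drawn, with no formal charge on any atom. What remains is a number: how high is the barrier of this one step?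

Each number in a solvent rests on single points at the gas-phase geometries, in electronic energy at B3LYP-D3(BJ)/def2-SVP, and is set against the gas phase; the barrier is counted from the minimum at the reactant end of the path; up to 0.5 kcal/mol counts as about the same. The calculation gives a barrier of 18.1 kcal/mol in the gas phase. In acetonitrile the conductor-like model raises the barrier by 1.9 kcal/mol and SMD raises it by 1.8 kcal/mol. In toluene the conductor-like model raises the barrier by 1.1 kcal/mol and SMD raises it by 0.8 kcal/mol. Acetonitrile leaves the barrier 0.8 kcal/mol above where toluene leaves it, both in the conductor-like model. Charges are IAO charges. The labelled atoms are the sulfur S9 and the ring carbons C2, C5, C6 and C8: C6-S9 and C8-S9 break, C6-C2 and C5-C8 rise to double bonds, and C2-C5 drops to a single bond. The labelled atoms bear 0.62 e less charge, whatever its sign, at the transition state than at the reactant end of the path. Of every 100 of the 7,221 steps computed alike whose labelled atoms bear over 0.10 e less charge, signs aside, at the transition state, acetonitrile in the conductor-like model lowers the barrier in 31, leaves it about the same in 37 and raises it in 32: this step is one of the 32 with the higher barrier; in SMD acetonitrile raises this step's barrier. On the same geometries the more reliable ωB97M-V/def2-TZVP gives this step a gas-phase barrier of 33.3 kcal/mol.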